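On the drawing `Cl[C:6]#[N+:3][O-:8].C[C@H](Br)[CH:7]=[O:5]>>C[C@H](Br)[C@@H:7]1[O:8][N:3]=[C:6](Cl)[O:5]1` the groups at the reacting atoms can be read straight away. In the left-hand molecule, `Cl[C:6]#[N+:3][O-:8]`, a chlorine sits on C6, and C6 is triply bonded to N3; N3 carries the formal positive charge and O8, attached to N3, the formal negative charge. In the right-hand molecule, `C[C@H](Br)[CH:7]=[O:5]`, C7 is the aldehyde carbon: it carries a hydrogen, a double bond to O5, and a neighbouring carbon that bears a bromine, a methyl group and a hydrogen. That neighbouring carbon is a stereocentre as drawn. The step drawn here, read from left to right, is a 1,3-dipolar cycloaddition of a nitrile oxide to a carbonyl group.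

Each end of the nitrile oxide meets one atom of the carbonyl group. C6, the chlorine-bearing carbon, takes O5: the C6-O5 bond forms. O8 takes C7: the O8-C7 bond forms. Two bonds form, both of them carbon-oxygen bonds. C6-N3 goes from the triple bond of the drawing to a double bond, and O5-C7 drops to a single bond. The chlorine stays on C6, the hydrogen stays on C7, and no bond at the bromine-bearing carbon changes. At the saddle point the reacting atoms C6, N3, O8, C7 and O5 form a ring of five atoms. The product `C[C@H](Br)[C@@H:7]1[O:8][N:3]=[C:6](Cl)[O:5]1` has a new ring in which C7 is joined to both O5 and O8, and C6, still carrying its chlorine, is joined to O5 and doubly bonded to N3. The formal charges on N3 and O8 are gone, and C7, now bearing four different groups, is a new stereocentre as drawn, next to the one that carries the bromine.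

Geometries from B3LYP-D3(BJ)/def2-SVP; on them electronic energies in the gas phase, barriers from the separated molecules. From M06-2X/def2-TZVP to ωB97M-V/def2-TZVP this step's barrier goes from 12.3 kcal/mol to 8.8 kcal/mol: by -3.5 kcal/mol. Eight of ten of the 42 steps of its class computed alike show a move between -3.6 kcal/mol and -2.8 kcal/mol, with a median of -3.3 kcal/mol: this step lies inside that span. Add the class's median to a barrier at M06-2X/def2-TZVP: in eight of ten or more of these steps the sum lay within 0.5 kcal/mol of the barrier at ωB97M-V/def2-TZVP; on a next step of the class allow for as much. For this step too the sum came within the allowance: 9.0 kcal/mol, 0.2 kcal/mol from its barrier at ωB97M-V/def2-TZVP; with nothing added the two barriers lie 3.5 kcal/mol apart; this step is one of the 42 steps counted.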